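I start with the rings and how they are joined. Case A, `C(C)(C)(C(=O)N1Cc2n(CC1)[c:4]([c:1]([n:2]2)-[c:5]1[cH:6]ccc[c:3]1[F:7])Nc1ccc(cc1)F)N`, is an imidazole fused along one edge to a six-membered ring that holds an amide nitrogen. A single bond, C5-C1, ties a fluorophenyl ring to the imidazole. A second fluorophenyl ring hangs from the amino group on the imidazole.

Case B, `[F:13][c:10]1[c:15]([cH:11]c2c(=O)n(nnc2c1)Cc1ccc(cc1)F)-[c:8]1[cH:16]c2c(oc(-c3ccc(F)cc3)c2C(NC)=O)c[c:14]1[N:12](C)S(=O)(=O)C`, is a benzofuran whose benzene ring is tied by the single bond C8-C15 to another benzene ring. That other benzene ring is fused to a six-membered ring with three nitrogens in a row and a carbonyl. On the benzofuran, one nitrogen holds a methyl and a methylsulfonyl group.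

A neural network potential named OrbMol v2 produced the geometries and energies. I turn to the moving part. The step, each time, is a rotation about the bond that joins two aromatic rings, through the flat form. What flanks each axis? Around C5-C1 of case A, C3 bears a fluorine, C6 bears a hydrogen, C4 bears a nitrogen substituent and N2 is bare. Next to the axis of case B, C16 bears a hydrogen, C14 bears a nitrogen substituent, C11 bears a hydrogen and C10 bears a fluorine. I compare the two. Each axis has one fluorine neighbour on one ring and one nitrogen neighbour on the other. The partners differ: case A pairs a six-membered ring with a five-membered one, and case B pairs two six-membered rings.

I take case A first. At the saddle point C3 of case A faces N2 and C6 faces C4. The angle between the two ring planes of case A moves from about 45° through 4° in the transition state to about 50°. Where C3 of case A passes N2, the nearest approach is F7···N2 at 2.67 Å. What does this passage cost? The measure is gas-phase electronic energy, from the first minimum. I read a saddle point 3.1 kcal/mol above the start for case A. Each barrier comes from one starting conformer only. Counted from the start, the final form of case A is 1.4 kcal/mol higher. The potential was trained to match ωB97M-V/def2-TZVPD.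

Now I walk through case B. Going through the plane brings C14 of case B past C11 and C16 past C10. Where C14 of case B passes C11, the nearest approach is N12···H11 at 2.10 Å. Where C16 of case B passes C10, the nearest approach is H16···F13 at 1.92 Å. In the first minimum the twist of one ring against the other of case B is about 55°, at the transition state 7°, in the second minimum about 70°. C8-C15 of case B goes from 1.48 Å in the first minimum to 1.51 Å at the saddle point and to 1.49 Å in the second minimum. A turn about C14-N12 of case B comes with the motion. I find a barrier of 11.6 kcal/mol for case B and a return barrier of case B of 10.0 kcal/mol. The second minimum of case B sits 1.6 kcal/mol above the first. One saddle point was computed for each molecule, and more may exist.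

I set the two side by side. The barrier of case B is 8.5 kcal/mol higher than that of case A. Away from the axis, one carries an amino amide chain and the other a fluorobenzyl group. These are different molecules, so a gap in barrier need not come from the axis alone.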